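A: Start at the reactant end, with every bond as drawn. The reactant is `N/[N:2]=[N:7]/[C:3](=O)[OH:5]`. An amino group sits on N2, N2 is doubly bonded to N7, and N7 carries the carboxylic acid carbon C3. C3 holds a carbonyl oxygen and the hydroxyl oxygen O5.

B: And the product?

A: The product is `N[N:2]([N:7]=[C:3]=O)[OH:5]`. The hydroxyl group has moved over as a unit. N2-O5 forms. O5-C3 breaks. N2-N7 drops to a single bond, and N7-C3 rises to a double bond, so that C3 ends in an isocyanate group.

B: Which atoms take part at the saddle point?

A: N2, N7, C3 and O5 form a ring of four atoms. The hydroxyl oxygen passes from one corner of that ring to the opposite one.

B: Then my questions are these. How high is the climb? Where on the path does the transition state lie? Do the bonds change in one go or in separate phases?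

A: Two conventions are needed for what comes next. For the energies, the level is B3LYP-D3(BJ)/def2-SVP in the gas phase and the energies are given in electronic energy, unless something else is named; a barrier is counted from the minimum at the reactant end of the path. For the bonds, by bond order is meant the Wiberg bond order in the IAO basis, by charge the IAO charge.

B: Take the start of the bond-changing stretch. Where does O5 stand relative to C3 and to N2 there?

A: The calculation gives a clear answer: at 3% of the stretch of the path in which the bonds change the electronic energy at B3LYP-D3(BJ)/def2-SVP in the gas phase is 23.4 kcal/mol above the minimum at the reactant end of the path, with N2-O5 at 2.27 Å (bond order 0.04), O5-C3 at 1.39 Å (0.99).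

B: Next I want to know how the changes are distributed along the path.

A: According to the calculation, along the path the bonds change in one stage.

B: Can each of the two bonds to O5 be located on that stretch?

A: For the new bond, the calculation finds that N2-O5 reaches half of its change at 61% of the stretch of the path in which the bonds change. For the old one, it finds that O5-C3 reaches half of its change at 53% of that stretch.

B: Now the saddle point itself. Where is it?

A: In the calculation, the transition state comes at 69% of that stretch. As a description of its character, judged by how far the bond changes have come, the transition state is late.

B: Then look just past the top. How are the two distances to O5 there, and what is the energy?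

A: The calculation finds that at 75% of the stretch of the path in which the bonds change the electronic energy at B3LYP-D3(BJ)/def2-SVP in the gas phase is 63.5 kcal/mol above the minimum at the reactant end of the path, with N2-O5 at 1.75 Å (bond order 0.63), O5-C3 at 2.02 Å (0.24).

B: That leaves the height of the top itself.

A: For the migration of the hydroxyl group the calculation gives a barrier of 64.0 kcal/mol in electronic energy above the minimum at the reactant end of the path at B3LYP-D3(BJ)/def2-SVP in the gas phase.

B: Is there a second treatment of the energy on the same geometries?

A: Yes, and that calculation gives a barrier of 66.2 kcal/mol in electronic energy above the minimum at the reactant end of the path at ωB97M-V/def2-TZVP//B3LYP-D3(BJ)/def2-SVP in the gas phase.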